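The forecaster's first thought was a question: would the two sides of this step differ at all? The step as drawn is `COC(=O)[C:5]([CH2:2][CH2:3][C:7](F)=[CH2:9])=[CH2:4]>>COC(=O)[C:5](=[CH2:2])[CH2:4][CH2:9][C:7](F)=[CH2:3]`. The forecaster reasoned that the ester group would stay on C5 and the fluorine on C7, and that both sides would share one constitution.

What has to be known next is where on the path the saddle point would stand. The forecaster concluded that two matching ends should force a symmetric transition state, central on the path, with the forming and breaking bonds equal in length.

How long should those two bonds be? The forecaster argued that an ester group should steady an adjacent odd electron through conjugation, and that a fluorine should do the same more weakly. The forecaster reasoned that groups at these two internal carbons would pull the transition state toward a compact form. Both partial bonds should then come out shorter than in the unsubstituted case, and the barrier should fall with them.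

And what would the geometry of the path cost? The forecaster pictured the two allyl fragments eclipsing in a boat, with their ends repelling through filled orbitals. A boat should therefore lie above a chair. The estimate of the height would start from a substituted chair barrier and add that penalty.

Now the calculation, one question at a time. What kind of step is this?

The step drawn here, read from left to right, is a Cope rearrangement. The molecules on the two sides of this step are the same, though atoms have changed places: the step is degenerate.

Does anything stand between the two sides? The path runs in one stage, and the saddle point has a single imaginary frequency of 521i cm-1. The reacting atoms form a ring of six atoms, lying roughly as in the boat form of cyclohexane, not as in its chair form.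

What distance marks a finished bond in this system? The calculation has a C3-C2 distance of 1.55 Å at the reactant end of the path, and a C9-C4 distance of 1.55 Å at the product end of the path. How stretched are the two bonds at the saddle point? For the bond that forms, the optimised structure has a C9-C4 distance of 2.08 Å at the transition state. The forecast of 1.95 Å for C9-C4 is 0.13 Å shorter than the calculated value and counts as a hit. For the bond that breaks, the same structure has a C3-C2 distance of 2.08 Å. The forecast of 1.95 Å for C3-C2 is 0.13 Å shorter than the calculated value and counts as a hit.

Lengths alone give no measure of progress, and a measure needs a definition. For that question, bond orders are Wiberg bond orders in the IAO basis and charges are IAO charges, at B3LYP-D3(BJ)/def2-SVP. The two reacting bonds show C9-C4 with a bond order of 0.48 at the transition state and C3-C2 with a bond order of 0.48. Within the ring stand C7-C3 with a bond order of 1.40 and C2-C5 with a bond order of 1.38. The remaining pair shows C9-C7 with a bond order of 1.39 and C5-C4 with a bond order of 1.38. How far has each reacting bond come? C9-C4 stands at 49% of its change in bond order, and C3-C2 stands at 51% of its change in bond order. The two forming and breaking bonds have made 50% of their change in bond order on average, with a synchronicity of 0.98 at the transition state. Where, then, does the saddle point stand on the path? The blind forecast that the transition state would be central holds: the transition state is central.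

The charges ask to be read in pairs, each atom at the reactant end beside the same atom at the saddle point. C9 carries a charge of -0.37 e on C9 at the reactant end of the path, beside a charge of -0.31 e on C9 at the transition state. C3 carries a charge of -0.26 e on C3 at the reactant end of the path, beside a charge of -0.31 e on C3 at the transition state.

That leaves the energy, and a convention has to come with it. For the energies, here the level is ωB97M-V/def2-TZVP//B3LYP-D3(BJ)/def2-SVP in the gas phase, energies are told in electronic energy and a barrier is measured from the reactant at its lowest located minimum, save where something else is named. Across the whole step the calculation gives a reaction energy of 0.0 kcal/mol between the reactant and the product, each at its lowest located minimum, in electronic energy at ωB97M-V/def2-TZVP//B3LYP-D3(BJ)/def2-SVP in the gas phase.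

Does the surrounding medium touch the height of the saddle point? Going from the gas phase to the SMD (solvation model based on density) continuum model of acetonitrile at B3LYP-D3(BJ)/def2-SVP, in electronic energy, lowers the barrier, counted from the reactant at its lowest located minimum, by 1.8 kcal/mol. Going from the gas phase to the SMD (solvation model based on density) continuum model of toluene at B3LYP-D3(BJ)/def2-SVP, in electronic energy, moves the barrier, counted from the reactant at its lowest located minimum, by 0.9 kcal/mol: the two values count as about the same.

How high is the climb, then, and how much does the answer depend on the method? Keeping the structures of the saddle point and of the minima on both sides as B3LYP-D3(BJ)/def2-SVP gave them, the barrier in electronic energy above the reactant at its lowest located minimum in the gas phase is 35.8 kcal/mol at B3LYP-D3(BJ)/def2-SVP, 39.4 kcal/mol at M06-2X/6-311+G(d,p), 39.4 kcal/mol at M06-2X/6-31G(d), 41.2 kcal/mol at ωB97X-D/6-311+G(d,p) and 41.3 kcal/mol at ωB97M-V/def2-TZVP. The blind forecast of 37.0 kcal/mol for the barrier in electronic energy above the reactant at its lowest located minimum at ωB97M-V/def2-TZVP//B3LYP-D3(BJ)/def2-SVP in the gas phase lies 4.3 kcal/mol under the calculated value.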